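A: The forecaster had the drawn structures, the bonds that change, the level and the medium, and it had no calculated number. In `[CH:1]#[C:9][C@H:6]([O:8][S:5]C)C(=O)OC(C)(C)C`, C6 carries the ester group, the alkyne C9-C1 and O8, and O8 is bonded to S5, which bears a methyl group. In `C[S@@:5](=[O:8])[CH:1]=[C:9]=[CH:6]C(=O)OC(C)(C)C`, S5 is bonded to C1 and to O8, and C6, C9 and C1 make up an allene. So C1-S5 forms and C6-O8 breaks.

B: What did it make of that?

A: The forecaster reasoned that this is one cyclic shift through a ring of five atoms. The forecaster reasoned that the new sulfur-oxygen double bond and the allene would make the step strongly downhill. It reasoned that such a step should have an early transition state.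

B: And the height of the barrier?

A: The forecaster thought that the ester group on C6 would slightly raise the barrier. The forecaster judged that the cyclic course would keep this effect small.

B: What about the two bonds at the transition state?

A: Bonds to sulfur should be long and soft, so the forecaster expected C1-S5 to be still long there. The breaking C6-O8 was expected to be only moderately stretched.

B: Now the calculation. How high is the climb?

A: The level is B3LYP-D3(BJ)/def2-SVP in the gas phase and the energies are given in electronic energy, unless something else is named; a barrier is counted from the minimum at the reactant end of the path. With the structures kept, there is a barrier of 18.4 kcal/mol in electronic energy above the minimum at the reactant end of the path at B3LYP/6-31G(d)//B3LYP-D3(BJ)/def2-SVP in the gas phase. Next comes a barrier of 15.9 kcal/mol in electronic energy above the minimum at the reactant end of the path at PBE0-D3(BJ)/def2-TZVP//B3LYP-D3(BJ)/def2-SVP in the gas phase. Then comes a barrier of 22.4 kcal/mol in electronic energy above the minimum at the reactant end of the path at ωB97M-V/def2-TZVP//B3LYP-D3(BJ)/def2-SVP in the gas phase. The reference for this discussion is a barrier of 19.2 kcal/mol in electronic energy above the minimum at the reactant end of the path at B3LYP-D3(BJ)/def2-SVP in the gas phase. The blind forecast of 17.0 kcal/mol for the barrier in electronic energy above the minimum at the reactant end of the path at B3LYP-D3(BJ)/def2-SVP in the gas phase was 2.2 kcal/mol too low.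

B: Does the medium move it?

A: Going from the gas phase to the SMD (solvation model based on density) continuum model of acetonitrile at B3LYP-D3(BJ)/def2-SVP, in electronic energy, moves the barrier, counted from the reactant at its lowest located minimum, by 0.2 kcal/mol, which counts as about the same. Going from the gas phase to the SMD (solvation model based on density) continuum model of toluene at B3LYP-D3(BJ)/def2-SVP, in electronic energy, moves the barrier, counted from the reactant at its lowest located minimum, by 0.5 kcal/mol, which counts as about the same.

B: Where does the forming bond stand?

A: The new bond ends with a C1-S5 distance of 1.85 Å at the product end of the path. The optimised saddle point has a C1-S5 distance of 2.56 Å at the transition state. The forecast of 2.50 Å for C1-S5 was 0.06 Å too short, which counts as a hit.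

B: And the breaking bond?

A: It begins with a C6-O8 distance of 1.41 Å at the reactant end of the path. The saddle point stretches it to a C6-O8 distance of 1.92 Å at the transition state. The forecast of 1.95 Å for C6-O8 was 0.03 Å too long, which counts as a hit.

B: How does the electron distribution look at that point?

A: Charges are IAO charges and bond orders are Wiberg bond orders in the IAO basis. The oxygen goes from -0.49 e on O8 at the reactant end of the path to -0.63 e on O8 at the transition state. The sulfur goes from 0.33 e on S5 at the reactant end of the path to 0.63 e on S5 at the transition state.

B: And the bonds around the ring?

A: The saddle point carries a bond order of 0.25 for C1-S5, a bond order of 0.46 for C6-O8 and a bond order of 1.14 for O8-S5. The carbon chain shows a bond order of 1.33 for C9-C6 and a bond order of 2.51 for C1-C9.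

B: How far along is the structure, then?

A: C1-S5 has covered 31% of the way to its product bond order. C6-O8 has covered 53% of the way to its product bond order. Put side by side, at the transition state, C1-S5 is less advanced than C6-O8. Over both, the two forming and breaking bonds have made 42% of their change in bond order on average at the transition state. The blind forecast that the transition state would be early does not hold: the saddle point is central.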